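Notes to self on one alkyne and one small sulfur partner. The starting structures are shared: `CC(C)(c1c(F)c(F)c(F)c(F)c1F)[C:5]#[CH:6]` and `C[S:9][OH:1]`. What differs is the carbon of the triple bond that takes sulfur. In the alkyne, C5 carries the quaternary carbon with its two methyl groups and the pentafluorophenyl ring, and C6 is the terminal carbon with one hydrogen. In the sulfur partner, S9 carries a methyl group and O1, and O1 carries H1. The hydrogen goes to whichever carbon sulfur leaves free.

The sulfur at more substituted carbon path: `CC(C)(c1c(F)c(F)c(F)c(F)c1F)[C:5]#[CH:6].C[S:9][OH:1]>>CC(C)(c1c(F)c(F)c(F)c(F)c1F)[C:5](=[CH2:6])[S@@:9](C)=[O:1]`. Here C5-S9 forms, C6-H1 forms and O1-H1 breaks. C6 ends up as a terminal methylene with two hydrogens, and S9 ends up bonded to its methyl group and C5 and drawn double to O1, as in `C=C([S@@](C)=O)C(C)(C)c1c(F)c(F)c(F)c(F)c1F`.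

The sulfur at less substituted carbon path: `CC(C)(c1c(F)c(F)c(F)c(F)c1F)[C:5]#[CH:6].C[S:9][OH:1]>>CC(C)(c1c(F)c(F)c(F)c(F)c1F)/[CH:5]=[CH:6]/[S@:9](C)=[O:1]`. Here C6-S9 forms, C5-H1 forms and O1-H1 breaks. Each alkene carbon in `C[S@](=O)/C=C/C(C)(C)c1c(F)c(F)c(F)c(F)c1F` keeps one hydrogen, with sulfur and the quaternary carbon drawn trans across the double bond.

On each path two bonds form and one breaks, and C5-C6 is drawn triple in the alkyne and double in the product. Each path is one step. The hydrogen leaving O1 and the sulfur reaching carbon share one saddle point.

Open questions. How far have the three bonds come at each saddle point? How high is each barrier? Which carbon takes sulfur at the smaller barrier, and by how much? How do the two products compare?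

Convention for anything on bond progress: bond orders are Wiberg bond orders in the IAO basis, at B3LYP-D3(BJ)/def2-SVP.

Start with S9 heading for C5 and H1 heading for C6. Here the optimised structure has 1.45 Å for C6-H1 and 2.37 Å for C5-S9 and 1.16 Å for O1-H1 at the transition state of the sulfur at more substituted carbon path. How does the hydrogen stand between its old partner and its new one? At the transition state of the sulfur at more substituted carbon path, O1-H1 and C6-H1 are about equally far along.

Now the swapped branch, with S9 heading for C6 and H1 heading for C5. The saddle point there has 1.45 Å for C5-H1 and 2.34 Å for C6-S9 and 1.15 Å for O1-H1 at the transition state of the sulfur at less substituted carbon path. Again the hydrogen in transit: O1-H1 and C5-H1 are about equally far along at the transition state of the sulfur at less substituted carbon path.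

Now the heights. Unless the sentence names something else, read every energy as electronic energy at ωB97M-V/def2-TZVP on geometries from B3LYP-D3(BJ)/def2-SVP in the gas phase and every barrier as measured from the separated molecules. Both barriers come in one comparison: going from the sulfur at less substituted carbon path to the sulfur at more substituted carbon path lowers the barrier in electronic energy above the separated molecules at ωB97M-V/def2-TZVP//B3LYP-D3(BJ)/def2-SVP in the gas phase by 2.9 kcal/mol, from 13.1 kcal/mol to 10.2 kcal/mol. Verdict for these two branches: the sulfur at more substituted carbon path is favoured over the sulfur at less substituted carbon path, of the paths computed.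

What separates the two saddle points? Where does each sit on its path? The transition state is central in both paths. And the bond changes there? The two paths are about the same in the O1-H1 distance, the mean share of their change in bond order that the three forming and breaking bonds have made and the synchronicity, all at the transition state. One pair of lengths to reread side by side, the new carbon-sulfur bonds: C5-S9 measuring 2.37 Å at the transition state of the sulfur at more substituted carbon path, and C6-S9 measuring 2.34 Å at the transition state of the sulfur at less substituted carbon path.

What about the two products? The reaction energy in electronic energy between the separate, relaxed molecules of the two sides at ωB97M-V/def2-TZVP//B3LYP-D3(BJ)/def2-SVP in the gas phase on the sulfur at more substituted carbon path, -30.6 kcal/mol, is higher than that on the sulfur at less substituted carbon path, -32.2 kcal/mol.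

How far does the gap hang on the method? The barrier in electronic energy above the separated molecules at B3LYP-D3(BJ)/def2-SVP in the gas phase on the sulfur at less substituted carbon path, 6.5 kcal/mol, is higher than that on the sulfur at more substituted carbon path, 3.6 kcal/mol.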